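In `CC[C:8](=[CH2:1])[CH2:7][O:4][C:5](SC)=[S:3]>>CC[C:8]([CH2:1][S:3][C:5](SC)=[O:4])=[CH2:7]`, the bond to be made is S3-C1 and the bond to be broken is O4-C7. On the left of the arrow stands a dithiocarbonate whose central carbon, C5, carries three heteroatoms: the thiocarbonyl sulfur S3, the oxygen O4 and the sulfur of a methylthio group. O4 links C5 to an allylic carbon chain. On the right of the arrow, C5 carries the same three heteroatoms, with O4 as a carbonyl oxygen and S3 as the sulfur that links C5 to the allylic carbon chain. As drawn, from left to right, this step is a concerted [3,3] rearrangement of an O-allylic thiono compound to the S-allylic thiolo compound.

Read along the reactant, the reacting atoms run as a chain: S3, C5, O4, C7, C8, C1. S3 is double-bonded to C5, C5 is singly bonded to O4, O4 is singly bonded to C7, C7 is singly bonded to C8, and C8 is double-bonded to C1. The two ends of that chain, S3 and C1, are the atoms that join, and O4 parts from C7. The drawn bonds inside the chain change as well. C5-O4 rises to a double bond, and S3-C5 drops to a single bond. On the carbon side, C7-C8 rises to a double bond, and C8-C1 drops to a single bond. C5 stays bonded to S3 and O4 on both sides of the arrow, and C8 stays bonded to C1 and C7. No hydrogen changes its partner. At the saddle point the six reacting atoms form a ring, in a boat shape: they lie roughly as in the boat form of cyclohexane, not as in its chair form.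

As for what the step bears at these atoms, C1 is the terminal methylene carbon of the reactant and C7 the terminal methylene carbon of the product. Each of the two carries two hydrogens and no other group. C8, the middle carbon of the allylic unit, bears an ethyl group on both sides of the arrow. C5 bears the methylthio group on both sides of the arrow, and that group stands next to both S3 and O4.

Counted from the minimum at the reactant end of the path, the energies are electronic, at B3LYP-D3(BJ)/def2-SVP in the gas phase; how far a bond has come is measured by the share made of its change in Wiberg bond order from end to end of the path. The step has a barrier of 26.5 kcal/mol and a reaction energy of -10.8 kcal/mol. At the saddle point S3-C1 measures 2.60 Å (bond order 0.28) and O4-C7 measures 1.93 Å (bond order 0.40). The 205 steps of its class, computed alike, have a median of 42% for how far the two forming and breaking bonds have come at the saddle point, and eight of ten lie between 40% and 44%; here it is 42% on the mean: this step lies inside that span. Cut in two at their median reaction energy, -11.7 kcal/mol, these steps part so: the more downhill half has its saddle points at a median of 41%, the other half at 43%: 2 points apart, the more downhill half the less far along, but step by step the tie is weak (a correlation of +0.47 between reaction energy and progress; under +0.50): in this class the two halves do not part clearly; this step is of the less downhill half. Beside two other classes computed alike, from the most downhill on, each with its median reaction energy and the median of how far the bonds have come at its saddle points: 126 steps of the kind a 1,3-dipolar cycloaddition of an azomethine imine to an alkene: -37.4 kcal/mol, 31%; this step's own class, 205 steps: -11.7 kcal/mol, 42%; 421 steps of the kind an azide-tetrazole ring closure: +1.0 kcal/mol, 36%. In 0 of every 100 steps of this step's class the bond that stands in S3-C1's place is further along at the saddle point than the one in O4-C7's, in 77 the other way round; in 23 the two are level or no call can be made; in this step O4-C7 is the further along. A next step of this step's class has 2 points to allow for around the class's median: eight of ten or more of its steps keep within that. At the more reliable ωB97M-V/def2-TZVP the median reaction energy for the azide-tetrazole ring closure would be about -5 kcal/mol in place of +1.0 kcal/mol, so over half of the steps counted for it are downhill, not uphill.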